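`CC(=O)[N-:6][N+:7](C)=[CH2:5].CO/[CH:2]=[CH:3]/C`

Two bonds have to be made in this cycloaddition, C5-C2 and N6-C3, and none has to be broken outright. The partners are the ylide `CC(=O)[N-:6][N+:7](C)=[CH2:5]` and the enol ether `CO/[CH:2]=[CH:3]/C`. In the ylide, the methylene carbon C5 is drawn doubly bonded to the cationic nitrogen N7, which also carries a methyl group, and N7 is joined to the anionic nitrogen N6, which carries the acetyl group. In the enol ether, C2 bears the methoxy group and C3 bears a methyl group. C5 joins C2 and N6 joins C3, so a five-membered ring closes, made up of C2, C5, N7, N6 and C3, as drawn in the product `CO[C@@H:2]1[CH2:5][N:7](C)[N:6](C(C)=O)[C@H:3]1C`. The C5-N7 bond drops to a single bond, and so does C2-C3. The path treated here passes through the exo transition state. Endo and exo go by the alkene's methyl group here, and not by its ether group.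

The drawn structures leave several matters open. How high is the barrier? Where on the path does the transition state lie? Does the ring close in a single passage, or does the path halt at an intermediate with only one new bond in place? At what point does each of the two new bonds reach the midpoint of its change?

Some conventions come first: the level is B3LYP-D3(BJ)/def2-SVP in the gas phase and the energies are given in electronic energy, unless something else is named; a barrier is counted from the complex of the two partners. In addition, bond orders are Wiberg bond orders in the IAO basis.

The path is followed from the reactant end, and the quantities to watch are the two separations between the partners, from the methylene carbon to the methoxy-bearing carbon and from the acylated nitrogen to the methyl-bearing carbon. In the calculation, 2% into the stretch of the path in which the bonds change, the electronic energy at B3LYP-D3(BJ)/def2-SVP in the gas phase stands at 3.7 kcal/mol above the complex of the two partners; C5-C2 is 2.73 Å long (bond order 0.07), N6-C3 is 2.60 Å long (0.06).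

The next thing to locate is the top of the profile. According to the computed path, the transition state lies at 41% of the stretch of the path in which the bonds change, and judged by how far the bond changes have come, the transition state is early. The climb to it amounts to a barrier in electronic energy above the complex of the two partners at B3LYP-D3(BJ)/def2-SVP in the gas phase that comes to 10.6 kcal/mol. A single-point energy on the same geometries yields a barrier in electronic energy above the complex of the two partners at ωB97M-V/def2-TZVP//B3LYP-D3(BJ)/def2-SVP in the gas phase that comes to 14.7 kcal/mol.

On the question of an intermediate, the path runs in one stage. For the two new bonds taken individually, C5-C2 reaches half of its change at 48% of the stretch of the path in which the bonds change, and N6-C3 reaches half of its change at 58% of that stretch.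

What remains is the product side of the summit, where the same two contacts are inspected again, now alongside the energy relative to the starting complex. There, 74% into the stretch of the path in which the bonds change, the electronic energy at B3LYP-D3(BJ)/def2-SVP in the gas phase stands at 6.4 kcal/mol below the complex of the two partners; C5-C2 is 1.69 Å long (bond order 0.85), N6-C3 is 1.99 Å long (0.65).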